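The reactant end of the path holds two partners, `CCC(=O)[N-:4][N+:9](C)=[CH2:1]` and `CS[C:5]#[C:7]C`, and the product drawn from them is `CCC(=O)[N:4]1[N:9](C)[CH2:1][C:5](SC)=[C:7]1C`. The step drawn here, read from left to right, is a 1,3-dipolar cycloaddition of an azomethine imine to an alkyne.

In the azomethine imine, N4 bears the formal negative charge and a propanoyl group, while N9 bears the formal positive charge and a methyl group. N4 and N9 are joined by a single bond, and N9 is double-bonded to the methylene carbon C1. The atoms N4, N9 and C1 thus form a three-atom chain with N4 and C1 at its two ends. In the alkyne, a triple bond joins C5 and C7; C5 carries the methylsulfanyl group and C7 carries a methyl group.

Two bonds form as drawn: C1-C5 and N4-C7. Each end of the three-atom chain thus finds one carbon of the alkyne. In the drawing, C1-N9 drops to a single bond and C5-C7 drops to a double bond. The product contains a five-membered ring. Its members, read around the ring, are N4, N9, C1, C5 and C7. The propanoyl group stays on N4 and the methyl group stays on N9, while the methylsulfanyl group stays on C5 and the methyl group stays on C7. Every atom of the two partners is still present in the product.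

Energies and bond orders come in from here on. Throughout, the level is B3LYP-D3(BJ)/def2-SVP in the gas phase and the energies are given in electronic energy, unless something else is named; a barrier is counted from the complex of the two partners. Likewise, charges are IAO charges and bond orders are Wiberg bond orders in the IAO basis.

The atoms to look at are C1 with C5 and N4 with C7. Once 26% of the stretch of the path in which the bonds change lies behind, the electronic energy at B3LYP-D3(BJ)/def2-SVP in the gas phase has come to 11.3 kcal/mol above the complex of the two partners; C1-C5 measures 2.35 Å (bond order 0.20), N4-C7 measures 2.47 Å (0.16).

Where does the transition state lie? The transition state comes at 34% of the stretch of the path in which the bonds change.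

How far have the two forming bonds changed at that saddle point? The two forming bonds have made 25% of their change in bond order at the transition state, on average: by that measure (under 40% early, over 60% late) it is early; where it lies on the way, in per cent of the stretch, is another measure.

How high is the climb? The transition state carries an 11.9 kcal/mol barrier in electronic energy above the complex of the two partners at B3LYP-D3(BJ)/def2-SVP in the gas phase. Beside it stands a 14.8 kcal/mol barrier in electronic energy above the complex of the two partners at ωB97M-V/def2-TZVP//B3LYP-D3(BJ)/def2-SVP in the gas phase.

The path has a single stage.

The bonds to look at next are again C1-C5 and N4-C7. Once 50% of the stretch of the path in which the bonds change lies behind, the electronic energy at B3LYP-D3(BJ)/def2-SVP in the gas phase has come to 7.2 kcal/mol above the complex of the two partners; C1-C5 measures 1.90 Å (bond order 0.61), N4-C7 measures 2.23 Å (0.41). From the point at 50% of that stretch the energy has 61.0 kcal/mol yet to fall to the minimum at the product end of the path. For the whole step the calculation finds a reaction energy of -53.8 kcal/mol in electronic energy between the minima at the two ends of the path at B3LYP-D3(BJ)/def2-SVP in the gas phase.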